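`C[Si](C)(C)[C:6]1=[CH:9][CH:4]=[CH:1][C@@H:3]1[SiH3:8]>>C[Si](C)(C)[C@@:6]1([SiH3:8])[CH:9]=[CH:4][CH:1]=[CH:3]1`

`F[C:6]1=[CH:9][CH:4]=[CH:1][C@H:3]1[SiH3:8]>>F[C@:6]1([SiH3:8])[CH:9]=[CH:4][CH:1]=[CH:3]1`

Read from left to right, both reactions drawn here are of one class: each is a [1,5]-sigmatropic shift of a silyl group around a cyclopentadiene ring.

What stays the same in both reactions is the working part of the molecule. Each starting material is a cyclopentadiene: a ring of five carbons holding two double bonds. C3 is the saturated ring carbon, and it carries one hydrogen and the silyl group, attached through Si8. Its ring neighbour C6 is one end of a double bond, and this is where the trimethylsilyl member and the fluoro member part ways. In both, the bond Si8-C6 forms and the bond Si8-C3 breaks, so the silyl group steps over to the adjacent ring carbon while the hydrogen stays on C3. The ring's double bonds reshuffle: C6-C9 and C4-C1 each drop to a single bond, while C3-C1 and C9-C4 each rise to a double bond. The one group that is changed stands on C6: a trimethylsilyl group in the trimethylsilyl member, a fluorine atom in the fluoro member. It sits directly on the atom that gains the new bond to silicon, next to C3, the atom that loses its bond to silicon. Each product is again a cyclopentadiene, with C6 now the saturated ring carbon. In the trimethylsilyl member, C6 ends up holding two silicon groups; in the fluoro member, it holds fluorine and the silyl group.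

No structure is optimised anew for either level: the geometries are those of B3LYP-D3(BJ)/def2-SVP; no lower barrier is named where the two lie within 1.0 kcal/mol; the numbers compared are electronic energies in the gas phase; either member's barrier starts from the reactant at its lowest located minimum.

At B3LYP-D3(BJ)/def2-SVP, the trimethylsilyl member has a barrier of 12.5 kcal/mol and the fluoro member one of 19.8 kcal/mol: the two lie 7.3 kcal/mol apart, and the trimethylsilyl member has the lower barrier.

At B3LYP-D3(BJ)/def2-TZVP one finds a barrier of 12.4 kcal/mol for the trimethylsilyl member and of 19.1 kcal/mol for the fluoro member, a gap of 6.7 kcal/mol with the trimethylsilyl member as the lower.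

Going from B3LYP-D3(BJ)/def2-SVP to B3LYP-D3(BJ)/def2-TZVP, the barrier of the trimethylsilyl member moves by -0.1 kcal/mol, that of the fluoro member by -0.7 kcal/mol; taken as the fluoro member's barrier less the trimethylsilyl member's, the gap is +7.3 kcal/mol at B3LYP-D3(BJ)/def2-SVP and +6.7 kcal/mol at B3LYP-D3(BJ)/def2-TZVP, a move of 0.6 kcal/mol.

Among 132 counted pairs that 107 reactions of the class form, a gap moves by 0.3 kcal/mol in the median where a barrier moves by 0.4 kcal/mol (sizes alone), and by 0.6 kcal/mol or less in eight pairs of ten; among the 98 pairs with a called gap at B3LYP-D3(BJ)/def2-SVP the order is the same at B3LYP-D3(BJ)/def2-TZVP for 93, the other way round for none and too close to call for 5; this pair is one of those counted.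

For a further pair of this class, carry the gap over from B3LYP-D3(BJ)/def2-SVP to B3LYP-D3(BJ)/def2-TZVP unchanged and allow 0.6 kcal/mol, which covers eight cases of ten; the barriers themselves move somewhat further: 0.4 kcal/mol in the median against 0.3 kcal/mol, less than twice as far; these numbers leave aside how near either level comes to the truth.

With 0.6 kcal/mol, the move of this pair's gap lies within the 0.6 kcal/mol that eight of ten keep; and the order stands: the lower barrier is the trimethylsilyl member's at B3LYP-D3(BJ)/def2-SVP and at B3LYP-D3(BJ)/def2-TZVP.

How often such an estimate holds was counted on some computed cases of the class; for further cases it may hold less often.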